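What do the two paths share? They start from the same pair of molecules, the azide `CS(=O)(=O)[N:4]=[N+:1]=[N-:3]` and the alkyne `C[C:7]#[C:2]c1ccco1`. In the azide, N4 carries the methylsulfonyl group, N1 stands in the middle of the chain and N3 is the free end. In the alkyne, C2 carries the furan ring and C7 carries the methyl group. Each path joins the two ends of the azide to the two carbons of the triple bond, so a ring of five atoms closes, three nitrogens and two carbons, and two new bonds form on either path.

What differs is which end goes to which carbon. Path 2 is drawn as `CS(=O)(=O)[N:4]=[N+:1]=[N-:3].C[C:7]#[C:2]c1ccco1>>CS(=O)(=O)[n:4]1[n:1][n:3][c:7](C)[c:2]1-c1ccco1`. Here N4-C2 forms and N3-C7 forms, and the furan ring ends up on the carbon next to the sulfonyl-bearing nitrogen. Path 1 is drawn as `CS(=O)(=O)[N:4]=[N+:1]=[N-:3].C[C:7]#[C:2]c1ccco1>>CS(=O)(=O)[n:4]1[n:1][n:3][c:2](-c2ccco2)[c:7]1C`. Here N4-C7 forms and N3-C2 forms, and the methyl group takes that place while the furan ring stands next to N3.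

The drawings alone leave the heights open, and a careful reader has to ask for each item in turn. Where do the forming bonds stand at each transition state? How high is each barrier, and how wide is the gap? What, if anything, sets the two transition states apart?

Begin with the geometry of path 2. How far apart do the two new bonds stand at its transition state? N4-C2 at the transition state of path 2, 2.32 Å, is longer than N3-C7, 2.06 Å. A length is one thing and progress another, and progress needs a measure: the bond orders are of Wiberg's kind, in the IAO basis, at B3LYP-D3(BJ)/def2-SVP. How far have the two bonds come on that measure? The two forming bonds have made 22% of their change in bond order on average at the transition state of path 2.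

Now the same two questions for path 1. N3-C2 at the transition state of path 1, 2.15 Å, is shorter than N4-C7, 2.28 Å. On the same measure, the two forming bonds have made 21% of their change in bond order on average at the transition state of path 1.

Next come the heights, and any claim about them needs its ground stated. Unless something else is named, barriers are counted from the separated molecules and given in electronic energy, in the gas phase, at ωB97M-V/def2-TZVP//B3LYP-D3(BJ)/def2-SVP. How high does each path stand, then, and how wide is the gap? Going from path 2 to path 1 lowers the barrier in electronic energy above the separated molecules at ωB97M-V/def2-TZVP//B3LYP-D3(BJ)/def2-SVP in the gas phase by 1.3 kcal/mol, from 20.4 kcal/mol to 19.1 kcal/mol. With both numbers in place, path 1 is favoured over path 2, of the paths computed.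

A gap in barriers names no source by itself, and the structures have to be questioned again. Where do the saddle points stand along their paths? The transition state is early in both paths. Does the mean progress of the new bonds set them apart? The mean share of their change in bond order that the two forming bonds have made at the transition state of path 2, 22%, and that at the transition state of path 1, 21%, are about the same. How evenly do the two bonds grow at each saddle point? The synchronicity at the transition state of path 1, 0.87, is larger than that at the transition state of path 2, 0.77.

What of the two ring products drawn above? The reaction energy in electronic energy between the separate, relaxed molecules of the two sides at ωB97M-V/def2-TZVP//B3LYP-D3(BJ)/def2-SVP in the gas phase on path 2, -63.0 kcal/mol, is higher than that on path 1, -65.7 kcal/mol.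

Lastly, what do the barriers look like at the level of the geometries themselves? The barrier in electronic energy above the separated molecules at B3LYP-D3(BJ)/def2-SVP in the gas phase on path 2, 13.1 kcal/mol, and that on path 1, 13.0 kcal/mol, are about the same.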